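A: Read the reactant `C=C[CH2:3][N:5](O)[N:7]=O` as drawn. C3 is a methylene carbon that bears a vinyl group on one side and N5 on the other. N5 also bears a hydroxyl group and is bonded to N7, and N7 is doubly bonded to an oxygen.

B: And the product?

A: In `[H]/[O+]=[N:5]\[N:7]([O-])[CH2:3]C=C` the same methylene sits on N7. So C3-N5 breaks and C3-N7 forms, while the two nitrogens are bonded to each other on both sides. The three reacting atoms make a ring of three at the transition state.

B: The drawn charges change too. The oxygen on N7, now singly bonded to it, is written with a negative formal charge in the product, and the oxygen on N5 with a positive one and a double bond to N5. What would one make of that without a calculation?

A: The forecaster reasoned that a product drawn with separated charges should lie above the reactant. It reasoned that the transition state should therefore lean toward the product side, so that the breaking bond would be further along than the forming one.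

B: And the geometry it pictured?

A: The forecaster pictured the allyl carbon as a bridge over the two nitrogens, expected to be partly bonded to both. It expected the breaking bond to be the more stretched of the two.

B: What about the height of the barrier?

A: The forecaster thought a shift of a saturated carbon between two neighbouring lone-pair atoms would be electronically awkward. It expected the vinyl group to help somewhat by sharing partial positive charge on the migrating carbon, yet it still expected a costly step.

B: Then to the saddle point. How long are the two bonds there?

A: The calculation gives this comparison for the bridging carbon: C3-N5 at the transition state, 2.27 Å, is longer than C3-N7, 2.15 Å.

B: Against the guessed distances?

A: For the forming bond, the blind forecast of 1.90 Å for C3-N7 at the transition state came out 0.25 Å too short. For the breaking bond, the forecast of 2.05 Å for C3-N5 came out 0.22 Å too short.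

B: Lengths alone do not tell how far each bond has changed. What measure do you use?

A: A word on the measure: bond orders are Wiberg bond orders in the IAO basis and charges are IAO charges, at B3LYP-D3(BJ)/def2-SVP on the data set's geometries. On how far each has come: C3-N7 has made 28% of its change in bond order at the transition state, and C3-N5 has made 76% of its change in bond order.

B: And the verdict on which bond is further along?

A: On that point: the blind forecast that C3-N5 would be further along than C3-N7 at the transition state holds: C3-N5 is further along than C3-N7 at the transition state.

B: Where does the saddle point stand overall?

A: By the calculation, on average the two forming and breaking bonds stand at 52% of their change in bond order at the transition state, and the saddle point is central.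

B: Does the methylene carry positive charge there?

A: The calculation gives C3 with a charge of -0.14 e at the transition state. By this measure, the forecaster's guess of partial positive charge does not hold for the carbon atom itself.

B: Now the energies. State the convention.

A: The convention is this: barriers are counted from the reactant as the data set optimised it on its own; unless something else is named they are given in electronic energy, in the gas phase, at B3LYP-D3/TZVP. The energies are the RGD1 data set's own, at B3LYP-D3/TZVP; the set assigned the saddle point to this reaction with a trained classifier and reports no path followed from it at a DFT level; bond orders and charges are ours, at B3LYP-D3(BJ)/def2-SVP on the data set's geometries.

B: How high is the climb?

A: The calculation gives a barrier of 42.6 kcal/mol in electronic energy at B3LYP-D3/TZVP in the gas phase (above the reactant as the data set optimised it on its own). On that height, the blind forecast of 47.0 kcal/mol for the barrier in electronic energy at B3LYP-D3/TZVP in the gas phase (above the reactant as the data set optimised it on its own) came out 4.4 kcal/mol too high.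

B: How do the two sides compare?

A: The calculation gives a reaction energy of -2.0 kcal/mol in electronic energy at B3LYP-D3/TZVP in the gas phase (between the molecules of the two sides, each as the data set optimised it on its own).

B: And the way back?

A: For the back reaction the calculation gives a 44.6 kcal/mol reverse barrier in electronic energy at B3LYP-D3/TZVP in the gas phase (above the product as the data set optimised it on its own).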